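`C[S@@:3]([CH2:7][CH3:1])=[N:6]S(=O)(=O)c1ccco1`

Groups on the reacting atoms. S3 carries a methyl group and an ethyl group; C7 is the ethyl carbon on sulfur, and C1 is the end carbon that holds H1. N6 is double-bonded to S3 and carries the furan sulfonyl group.

The step as drawn: `C[S@@:3]([CH2:7][CH3:1])=[N:6]S(=O)(=O)c1ccco1>>[CH2:1]=[CH2:7].C[S:3][NH:6]S(=O)(=O)c1ccco1`. H1-N6 forms, while H1-C1 and C7-S3 break. C1-C7 rises to a double bond, and S3-N6 drops to a single bond.

The step drawn here, read from left to right, is a syn elimination of a sulfilimine over five centres, the nitrogen taking the beta hydrogen, giving an alkene and a sulfenamide.

From these structures the forecaster pictured one cyclic motion, with N6 reaching across to H1. Nothing ionic should appear along the way. The forecaster thought the furan sulfonyl group would weaken N6 as a base. It reasoned that nitrogen would still take up a proton better than sulfoxide oxygen. An unbranched ethyl group should offer only an unactivated primary hydrogen, and plain ethylene should have no substituent to support the new pi bond. The forecaster concluded that the barrier would sit somewhat below those of simple sulfoxide eliminations. For the overall balance, the forecaster argued that the new pi bond would be weaker than the sigma bonds spent. It expected an uphill step in electronic energy.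

Now the numbers, with one convention: unless something else is named, barriers are counted from the reactant at its lowest located minimum and given in electronic energy, in the gas phase, at ωB97M-V/def2-TZVP//B3LYP-D3(BJ)/def2-SVP. The calculation gives a 34.5 kcal/mol barrier at ωB97M-V/def2-TZVP//B3LYP-D3(BJ)/def2-SVP in the gas phase, in electronic energy, above the reactant at its lowest located minimum. On the climb itself, the blind forecast of 28.0 kcal/mol for the barrier in electronic energy above the reactant at its lowest located minimum at ωB97M-V/def2-TZVP//B3LYP-D3(BJ)/def2-SVP in the gas phase lies 6.5 kcal/mol under the calculated value.

The count can also start from a second place, and then the same saddle point carries a 34.3 kcal/mol barrier at ωB97M-V/def2-TZVP//B3LYP-D3(BJ)/def2-SVP in the gas phase, in electronic energy, above the minimum at the reactant end of the path.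

Next, keep the structures and change the method. With the saddle point and the minima on both sides kept as optimised at B3LYP-D3(BJ)/def2-SVP, the barrier in electronic energy above the reactant at its lowest located minimum in the gas phase comes to 23.0 kcal/mol at B3LYP-D3(BJ)/def2-SVP, 30.3 kcal/mol at M06-2X/6-31G(d), 33.5 kcal/mol at ωB97X-D/def2-TZVP and 34.5 kcal/mol at ωB97M-V/def2-TZVP. Taking the shifts one at a time, in electronic energy in the gas phase, the change from B3LYP-D3(BJ)/def2-SVP to M06-2X/6-31G(d)//B3LYP-D3(BJ)/def2-SVP raises the barrier, counted from the reactant at its lowest located minimum, by 7.3 kcal/mol. Likewise, in electronic energy in the gas phase, the change from B3LYP-D3(BJ)/def2-SVP to ωB97X-D/def2-TZVP//B3LYP-D3(BJ)/def2-SVP raises the barrier, counted from the reactant at its lowest located minimum, by 10.5 kcal/mol.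

Solvent goes on last, as two continuum models for each of two solvents. Going from the gas phase to a conductor-like polarizable continuum model of acetonitrile at B3LYP-D3(BJ)/def2-SVP, in electronic energy, raises the barrier, counted from the reactant at its lowest located minimum, by 4.7 kcal/mol, and going from the gas phase to the SMD (solvation model based on density) continuum model of acetonitrile at B3LYP-D3(BJ)/def2-SVP, in electronic energy, raises the barrier, counted from the reactant at its lowest located minimum, by 4.3 kcal/mol. The second solvent gets the same pair of models: going from the gas phase to a conductor-like polarizable continuum model of toluene at B3LYP-D3(BJ)/def2-SVP, in electronic energy, raises the barrier, counted from the reactant at its lowest located minimum, by 2.5 kcal/mol, and going from the gas phase to the SMD (solvation model based on density) continuum model of toluene at B3LYP-D3(BJ)/def2-SVP, in electronic energy, raises the barrier, counted from the reactant at its lowest located minimum, by 1.7 kcal/mol.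

The step leads to ethylene and the sulfenamide `CSNS(=O)(=O)c1ccco1`. The path ends with a 1.5 kcal/mol reaction energy at ωB97M-V/def2-TZVP//B3LYP-D3(BJ)/def2-SVP in the gas phase, in electronic energy, between the minima at the two ends of the path. It also carries a -5.9 kcal/mol reaction energy at B3LYP-D3(BJ)/def2-SVP in the gas phase, in electronic energy, between the minima at the two ends of the path. The two sides stand at a 5.7 kcal/mol reaction energy at ωB97M-V/def2-TZVP//B3LYP-D3(BJ)/def2-SVP in the gas phase, in electronic energy, between the separate, relaxed molecules of the two sides. The blind forecast of 6.0 kcal/mol for the reaction energy in electronic energy between the separate, relaxed molecules of the two sides at ωB97M-V/def2-TZVP//B3LYP-D3(BJ)/def2-SVP in the gas phase lies 0.3 kcal/mol over the calculated value and counts as a hit.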